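What do people mean by "the barrier" of this step, and how many different numbers can that one word stand for?

Let us begin with the bonds in `FC(F)(F)[C:6](=[O:5])[CH-:9][N+:3]#[C:1]c1ccc(Cl)cc1>>FC(F)(F)[c:6]1[o:5][c:1](-c2ccc(Cl)cc2)[n:3][cH:9]1`. C1-O5 is the one bond that has to be made, and nothing drawn has to break outright. C1 carries the chlorophenyl group and is triple-bonded to N3, which bears a formal positive charge. N3 is joined to C9, which bears a formal negative charge and is joined in turn to C6. C6 holds the trifluoromethyl group and a double bond to O5. Closing C1-O5 rearranges the drawn bonds along the chain: C1-N3 drops to a double bond, C9-C6 rises to a double bond, and C6-O5 drops to a single bond. The formal charges are gone in the product. The product is a five-membered ring with one oxygen and one nitrogen in it. As drawn, from left to right, this step is a ring closure of a C-acyl nitrile ylide to an oxazole.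

Three questions stand open. How high is the saddle point? From which point is that height counted? And how far does the number move when the method or the surroundings change?

We need a convention before any energy: what follows is electronic energy at ωB97M-V/def2-TZVP on geometries from B3LYP-D3(BJ)/def2-SVP in the gas phase, with each barrier counted from the reactant at its lowest located minimum, wherever nothing else is named. The closure of the ring then costs a 0.7 kcal/mol barrier in electronic energy above the reactant at its lowest located minimum at ωB97M-V/def2-TZVP//B3LYP-D3(BJ)/def2-SVP in the gas phase.

Now the starting point. A single molecule begins this step, so the count starts on that molecule. The end of the path itself offers a starting point of its own, and from there the calculation has a 0.7 kcal/mol barrier in electronic energy above the minimum at the reactant end of the path at ωB97M-V/def2-TZVP//B3LYP-D3(BJ)/def2-SVP in the gas phase.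

Next, keep the structures and change the method. With the saddle point and the minima on both sides kept as optimised at B3LYP-D3(BJ)/def2-SVP, the barrier in electronic energy above the reactant at its lowest located minimum in the gas phase comes to 1.3 kcal/mol at B3LYP-D3(BJ)/def2-SVP, 2.5 kcal/mol at M06-2X/def2-TZVP, 1.5 kcal/mol at PBE0-D3(BJ)/def2-TZVP, 1.4 kcal/mol at ωB97X-D/def2-SVP and 0.7 kcal/mol at ωB97M-V/def2-TZVP. Each of these can be set against the method that made the geometries. In the first comparison, from B3LYP-D3(BJ)/def2-SVP to M06-2X/def2-TZVP//B3LYP-D3(BJ)/def2-SVP the barrier, counted from the reactant at its lowest located minimum, rises by 1.2 kcal/mol; both barriers are in electronic energy in the gas phase. In the second, from B3LYP-D3(BJ)/def2-SVP to PBE0-D3(BJ)/def2-TZVP//B3LYP-D3(BJ)/def2-SVP the barrier, counted from the reactant at its lowest located minimum, moves by 0.2 kcal/mol: the two values count as about the same; both barriers are in electronic energy in the gas phase. In the third, from B3LYP-D3(BJ)/def2-SVP to ωB97X-D/def2-SVP//B3LYP-D3(BJ)/def2-SVP the barrier, counted from the reactant at its lowest located minimum, moves by 0.1 kcal/mol: the two values count as about the same; both barriers are in electronic energy in the gas phase.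

The surroundings come last, each solvent in two continuum models. The barrier, counted from the reactant at its lowest located minimum, rises by 2.2 kcal/mol on the way from the gas phase into a conductor-like polarizable continuum model of acetonitrile, at B3LYP-D3(BJ)/def2-SVP, in electronic energy, and the barrier, counted from the reactant at its lowest located minimum, rises by 2.3 kcal/mol on the way from the gas phase into the SMD (solvation model based on density) continuum model of acetonitrile, at B3LYP-D3(BJ)/def2-SVP, in electronic energy. Likewise, the barrier, counted from the reactant at its lowest located minimum, rises by 1.2 kcal/mol on the way from the gas phase into a conductor-like polarizable continuum model of toluene, at B3LYP-D3(BJ)/def2-SVP, in electronic energy, and the barrier, counted from the reactant at its lowest located minimum, rises by 1.4 kcal/mol on the way from the gas phase into the SMD (solvation model based on density) continuum model of toluene, at B3LYP-D3(BJ)/def2-SVP, in electronic energy.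

And where does the step lead? The path ends with a reaction energy that comes to -47.5 kcal/mol in electronic energy between the minima at the two ends of the path at ωB97M-V/def2-TZVP//B3LYP-D3(BJ)/def2-SVP in the gas phase. The calculation also has a reaction energy that comes to -39.3 kcal/mol in electronic energy between the minima at the two ends of the path at B3LYP-D3(BJ)/def2-SVP in the gas phase.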